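`c1ccc([C:6]([O:5][CH2:8][CH:9]=[CH2:3])=[S:4])cc1`

What changes between these two molecules, atom by atom, and what is attached at the atoms involved?

Start with the groups as drawn. C6 carries a phenyl ring and is bonded to both heteroatoms, doubly to S4 and singly to O5. On O5 sits an allyl chain: C8 is the methylene bonded to O5, C9 is the middle carbon with one hydrogen, and C3 is the terminal methylene, doubly bonded to C9. The step as a whole is `c1ccc([C:6]([O:5][CH2:8][CH:9]=[CH2:3])=[S:4])cc1>>c1ccc([C:6](=[O:5])[S:4][CH2:3][CH:9]=[CH2:8])cc1`.

The step drawn here, read from left to right, is a [3,3] rearrangement of an O-allylic thiono compound to the S-allylic thiolo compound, drawn as one step.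

The two sides are isomers, and neither carries a formal charge. The left-hand molecule is `[CH2:3]=[CH:9][CH2:8][O:5][C:6](=[S:4])c1ccccc1`, in which oxygen is the link between C6 and the chain. The right-hand molecule is `[CH2:8]=[CH:9][CH2:3][S:4][C:6](=[O:5])c1ccccc1`, in which sulfur is that link. The new bond on the product side is S4-C3, and the bond that is gone is O5-C8. C6-O5 rises to a double bond, while S4-C6 drops to a single bond. In the chain, C8-C9 rises to a double bond and C9-C3 drops to a single bond, which leaves C8 as the terminal methylene.

Reaction energies are differences between the reactant and the product, each at its lowest located minimum; the energies are electronic, in the gas phase; both levels are run on one set of geometries, from B3LYP-D3(BJ)/def2-SVP.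

From B3LYP-D3(BJ)/def2-SVP to ωB97M-V/def2-TZVP this step's reaction energy goes from -10.9 kcal/mol to -12.2 kcal/mol; the shift is -1.3 kcal/mol.

Within the class, over 344 counted steps, the shift has its median at -1.3 kcal/mol; -1.9 kcal/mol to -0.8 kcal/mol holds eight of ten; among those counted, this step lies inside that span.

Given a further step of the class, its reaction energy at B3LYP-D3(BJ)/def2-SVP less 1.3 kcal/mol stands for the one at ωB97M-V/def2-TZVP, give or take 0.6 kcal/mol (how far the span above reaches from its median); what the margin covers is the shift's spread among the counted steps, not the error of either level.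

Worked on this step, -10.9 kcal/mol less 1.3 kcal/mol makes -12.2 kcal/mol: the value at ωB97M-V/def2-TZVP, to the tenth.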